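A: The forecaster could see the structures, the bonds that change, the level and the medium. It could see no number from the calculation.

B: What stands on the drawing?

A: The step runs `C[Si](C)(C)[C@H:7]1[C:1](=O)[CH:8]=[C:9]1F>>C[Si](C)(C)/[CH:7]=[C:9](/F)[CH:8]=[C:1]=O`. The left side has a four-membered ring. C1 bears the carbonyl oxygen, C7 bears the trimethylsilyl group and a hydrogen, and C9 bears the fluorine. C1-C7 breaks, C1-C8 and C9-C7 rise to double bonds, and C8-C9 drops to a single bond.

B: And its class?

A: The step drawn here, read from left to right, is an electrocyclic ring opening of a cyclobutenone to a vinylketene.

B: What barrier did the forecaster reason toward?

A: The forecaster reasoned that the silyl group on C7 would accept density from the breaking bond into a low-lying antibonding orbital. That should bring the barrier below that of a plain cyclobutenone.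

B: And the fluorine on C9?

A: The forecaster thought it would stabilise the reactant through its interaction with the adjacent double bond. That should offset part of the silyl effect. The forecaster concluded that the net barrier would still lie below the parent's.

B: What about the saddle point itself?

A: The forecaster expected C1-C7 to be stretched beyond a single bond there. It reasoned that the bond would be only partly broken with the rotation unfinished, and that the transition state would be central.

B: Then to the calculation. What frame do the energies have?

A: Unless something else is named, an energy here is an enthalpy at ωB97M-V/def2-TZVP on geometries from B3LYP-D3(BJ)/def2-SVP in the gas phase, and a barrier is counted from the minimum at the reactant end of the path. The ring opening faces a 19.3 kcal/mol barrier in enthalpy above the minimum at the reactant end of the path at ωB97M-V/def2-TZVP//B3LYP-D3(BJ)/def2-SVP in the gas phase. The blind forecast of 26.0 kcal/mol for the barrier in enthalpy above the minimum at the reactant end of the path at ωB97M-V/def2-TZVP//B3LYP-D3(BJ)/def2-SVP in the gas phase came out 6.7 kcal/mol too high.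

B: And the balance of the whole step?

A: The calculation has a -1.6 kcal/mol reaction energy in enthalpy between the minima at the two ends of the path at ωB97M-V/def2-TZVP//B3LYP-D3(BJ)/def2-SVP in the gas phase.

B: Now the breaking bond.

A: The optimised structures have C1-C7 at 1.58 Å at the reactant end of the path and C1-C7 at 2.14 Å at the transition state. The forecast of 2.10 Å for C1-C7 came out 0.04 Å too short, which counts as a hit.

B: What do the electrons do along the way?

A: The charges are IAO charges and the bond orders are of Wiberg's kind, in the IAO basis, at B3LYP-D3(BJ)/def2-SVP. C7 has a charge of -0.46 e on C7 at the reactant end of the path, beside a charge of -0.55 e on C7 at the transition state. C1 shows a charge of 0.39 e on C1 at the reactant end of the path, beside a charge of 0.41 e on C1 at the transition state.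

B: And the four bonds on the list, at the saddle point?

A: The structure there holds a C1-C7 bond order of 0.41 and a C1-C8 bond order of 1.34. Beside them stand a C9-C7 bond order of 1.32 and a C8-C9 bond order of 1.35. C1-C7 has made 57% of its change in bond order.

B: And the shape of the path?

A: Along the path the bonds change in one stage. The blind forecast that the transition state would be central holds: this is a central transition state.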